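How far does the barrier of this step shift between two kinds of calculation, and what do I allow for on a next step of the same sort?

Read the groups off the drawing, `O=[CH:8][C:1]1([CH:6]=O)CC1>>O=[CH2:8].O=[C:6]=[C:1]1CC1`: the reactant is a cyclopropane whose ring carbon C1 bears two formyl groups, one with C8 as its carbon and one with C6. The bonds that change in this step: a carbon-hydrogen bond forms, a carbon-carbon bond breaks, a carbon-hydrogen bond breaks and a carbon-carbon single bond becomes a double bond; the members of its class, steps that start from one molecule, drawn from two public data sets and recomputed here, share this pattern. Membership goes by the changing bonds and by which of them share an atom, not by what else the molecule bears; the largest member has 10 non-hydrogen atoms.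

Now take the atoms one at a time. C1 carries no hydrogen: its four bonds run to C8, to C6 and to the two methylene carbons of the three-membered ring. C8 and C6 each bear a doubly bonded oxygen and one hydrogen, and the hydrogen on C6 is H6. The two formyl carbons are linked to each other through C1 alone. The C6-H6 bond breaks and the C8-H6 bond forms in the same step, which carries H6 from one formyl carbon to the other. The C1-C8 bond breaks too. At the saddle point C1, C6, H6 and C8 form a ring of four atoms. Two molecules come out. One is formaldehyde, in which C8 now bears two hydrogens and its oxygen. In the other, the C6-C1 bond rises to a double bond, giving a ketene in which C6 bears its oxygen and C1.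

Gas phase, electronic energies, barriers from the minimum at the reactant end of the path; the geometries come from B3LYP-D3(BJ)/def2-SVP. The barrier of this step: 76.9 kcal/mol at M06-2X/def2-TZVP; 76.5 kcal/mol at ωB97M-V/def2-TZVP; the move, -0.4 kcal/mol. Eight of ten of the 309 steps of its class computed alike show a move between -1.6 kcal/mol and +1.3 kcal/mol, with a median of +0.2 kcal/mol: this step lies inside that span. In the median the class hardly moves, by +0.2 kcal/mol: what matters is the allowance; the barrier at ωB97M-V/def2-TZVP of a next step computed alike is estimated by its barrier at M06-2X/def2-TZVP with the class's median added, give or take 1.8 kcal/mol: in the class itself that held for eight of ten or more of the steps. This step itself: 76.9 kcal/mol at M06-2X/def2-TZVP against 76.5 kcal/mol at ωB97M-V/def2-TZVP, 0.4 kcal/mol apart; with the median added 77.1 kcal/mol, 0.6 kcal/mol apart: within the allowance; here the barrier at M06-2X/def2-TZVP taken as it is lies nearer than the sum. This step is one of the 309 steps counted.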